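`[CH:2]#[N+:9][NH-:6].C[C:4](C)=[CH:8]C1CCCC1>>C[C:4]1(C)[NH:6][N:9]=[CH:2][C@@H:8]1C1CCCC1`

`[CH:2]#[N+:9][NH-:6].COC(OC)[CH:8]=[C:4](C)C>>COC(OC)[C@H:8]1[CH:2]=[N:9][NH:6][C:4]1(C)C`

Read from left to right, both reactions drawn here are of one class: each is a 1,3-dipolar cycloaddition of a nitrile imine to an alkene.

One thing differs between the two drawings: the cyclopentyl member has a cyclopentyl ring on C8 of the alkene, while the dimethoxymethyl member has a carbon carrying one hydrogen and two methoxy groups there. The nitrile imine is the same small molecule in both: C2 has one hydrogen and is triple-bonded to N9, which carries the formal plus charge, and N9 is bonded to N6, which has one hydrogen and the formal minus charge. In the alkene, C4 and C8 are joined by the double bond; C4 holds two methyl groups, and C8 holds one hydrogen and the varied group. Two bonds form, C2-C8 and N6-C4. No pair of atoms is cut apart as drawn: C8-C4 drops to a single bond, and C2-N9 is a double bond in the product. The changed group sits directly on C8, a reacting atom that gains the new bond to C2. Each product is an uncharged five-membered ring running C2, N9, N6, C4, C8, with the double bond between C2 and N9, a hydrogen on N6, two methyl groups on C4, and the cyclopentyl or dimethoxymethyl group on the stereocentre C8.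

Each structure is optimised at B3LYP-D3(BJ)/def2-SVP, and the harmonic frequencies are computed on it at the same level; the level B3LYP-D3(BJ)/def2-SVP and the gas phase apply to every barrier here; a gap is called only where it is larger than 1.0 kcal/mol; either member's barrier starts from the separated molecules; to get the zero-point-corrected energy, the harmonic vibrations' zero-point energy is added to the electronic energy.

For the cyclopentyl member the barrier in electronic energy is 6.7 kcal/mol, for the dimethoxymethyl member it is 4.2 kcal/mol: the dimethoxymethyl member has the lower barrier, by 2.5 kcal/mol.

The cyclopentyl member comes to a barrier of 8.0 kcal/mol in the zero-point-corrected energy, the dimethoxymethyl member to one of 5.4 kcal/mol, a gap of 2.6 kcal/mol with the dimethoxymethyl member as the lower.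

Between electronic energy and the zero-point-corrected energy the two barriers move by +1.3 kcal/mol (the cyclopentyl member) and +1.2 kcal/mol (the dimethoxymethyl member); the gap between the two, counted as the dimethoxymethyl member's barrier less the cyclopentyl member's, changes from -2.5 kcal/mol to -2.6 kcal/mol, by 0.1 kcal/mol.

Taking the counted pairs of the class together, 51 pairs of 66 reactions, barriers move by 1.4 kcal/mol in the median, gaps by 0.2 kcal/mol, each taken without its sign; in eight of ten pairs the gap moves by 0.3 kcal/mol at most; 34 of the pairs have a gap that is called in electronic energy: in the zero-point-corrected energy the order is kept in 32 of these, turned round in none and too close to call in 2; the class's count takes in this pair too.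

If a further pair of this class is in question, the gap in the zero-point-corrected energy is usually found within 0.3 kcal/mol of the gap in electronic energy; the barriers themselves move at least twice as far: 1.4 kcal/mol in the median against 0.2 kcal/mol; none of these numbers says how accurate the harmonic treatment is.

This pair's gap moves by 0.1 kcal/mol, within the allowance of 0.3 kcal/mol; and the order stands: the lower barrier is the dimethoxymethyl member's in electronic energy and in the zero-point-corrected energy.

How often such an estimate holds was counted on some computed cases of the class; for further cases it may hold less often.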